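`[H]/N=C(/[CH:15]=[O:9])[CH2:10][C:4](=O)[N:1](C)C>>[H]/N=C1/[C@@H:15]([OH:9])[N+:1](C)(C)[C:4]([O-])=[CH:10]1` is the first reaction and `C[C:6]1=[C:12](N)[CH2:7][N:5]=[N:14]1>>C[C:6](=[N+:14]=[N-:5])[C:12](N)=[CH2:7]` is the second reaction.

Take the first reaction and start with what goes in, `[H]/N=C(/[CH:15]=[O:9])[CH2:10][C:4](=O)[N:1](C)C`. It is an open chain. At one end sits an aldehyde, carbon C15 with its double-bonded oxygen O9. C15 hangs on an imine carbon whose nitrogen carries one hydrogen. The same imine carbon is bonded to the methylene carbon C10, and one of the two hydrogens on C10 is H10. C10 is bonded to the amide carbonyl carbon C4, and C4 bears the nitrogen N1 with its two methyl groups, a dimethylamide group.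

Two bonds form and one breaks. N1-C15 forms: the amide nitrogen bonds to the aldehyde carbon. O9-H10 forms and C10-H10 breaks: the hydrogen moves from the methylene carbon to the aldehyde oxygen. In the same step C15-O9 and the bond from C4 to its oxygen drop to single bonds and C10-C4 rises to a double bond. At the saddle point the reacting atoms form a ring of six atoms: N1, C15, O9, H10, C10 and C4.

The product is `[H]/N=C1/[C@@H:15]([OH:9])[N+:1](C)(C)[C:4]([O-])=[CH:10]1`. The chain has become a ring of five atoms, four carbons and one nitrogen. N1 now has four carbon neighbours and a formal positive charge; the oxygen on C4 is drawn with a formal negative charge. C15 carries a hydroxyl group made of O9 and the former H10 and has become a stereocentre. The imine with its hydrogen on nitrogen comes through untouched, its carbon now a member of the ring.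

All barriers here stand at ωB97M-V/def2-TZVP on geometries from B3LYP-D3(BJ)/def2-SVP in the gas phase; each barrier is counted from the minimum at the reactant end of the path. A frequency calculation at B3LYP-D3(BJ)/def2-SVP gives the zero-point and thermal terms; the temperature is 298.15 K. For the first reaction, in kcal/mol: 43.3 in electronic energy, 41.5 with zero-point energy, 40.4 as an enthalpy, 43.8 as a free energy (harmonic, 1 atm), 43.1 as a free energy (low modes after Grimme, 1 M).

Now the second reaction. What goes in is `C[C:6]1=[C:12](N)[CH2:7][N:5]=[N:14]1`, a ring of five atoms from the start, three carbons and two nitrogens. C6 bears a methyl group and is double-bonded to C12, which bears an amino group. C12 is bonded to the methylene carbon C7, C7 to the nitrogen N5, and N5 is double-bonded to N14, which is bonded to C6 in turn.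

One bond breaks, C7-N5, and none forms. With it the ring is open. C7-C12 and C6-N14 rise to double bonds and C12-C6 drops to a single bond. The product is `C[C:6](=[N+:14]=[N-:5])[C:12](N)=[CH2:7]`: C6 keeps its methyl group and holds a diazo group, with a formal positive charge on N14 and a formal negative charge on the end nitrogen N5. C12 keeps its amino group, and C7 has turned from a ring methylene into the end of an alkene. All seven hydrogens stay on the atoms that held them.

The second reaction's barrier in kcal/mol: electronic energy 39.0; with zero-point energy 37.1; enthalpy 37.1; free energy (harmonic, 1 atm) 37.4; free energy (low modes after Grimme, 1 M) 37.1. A move of the standard state from 1 atm to 1 M changes neither free-energy barrier: one species goes in and one saddle point comes out in each reaction. The low modes' treatment after Grimme moves the first reaction's barrier by -0.7 and the second's by -0.3 kcal/mol in the last step, apart from the standard state.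

Put the two drawings next to each other. Both products are drawn with a formal positive charge on a nitrogen and a formal negative charge elsewhere, on an oxygen in the first reaction and on a nitrogen in the second reaction, while both starting molecules are drawn without charges. Both deal with a ring of five atoms, made in the first reaction and opened in the second reaction. Both end with a carbon-carbon double bond where a single bond stood. The differences are plain too. The first reaction has oxygen in it, an aldehyde and an amide; the second reaction has none. The first reaction makes bonds and breaks one; the second reaction only breaks one. The hydrogens divide differently: in the first starting molecule one on the imine nitrogen, one on the aldehyde carbon, two on the methylene and six on the methyl groups; in the second three on the methyl group, two on the amino group and two on the methylene.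

One or more of the bonds that form or break in the first reaction end at a hydrogen atom, in the second reaction none does; both start from one molecule and end as one. The ring closure can be set beside its own kind: among the 345 reactions from one molecule, where a hydrogen goes from carbon to oxygen, the zero-point step has a median of -4.1 and its first and last tenth at -5.2 and -2.9 kcal/mol: the first reaction's, -1.8 kcal/mol, lies above the last. For the ring opening to the diazo compound, -1.9 kcal/mol is the second reaction's zero-point step; the 5,257 reactions from one molecule with no hydrogen among the atoms whose bonds form or break have a median of -1.9, with the first tenth at -3.3 and the last at -0.8 kcal/mol: it lies between the two tenths. Closure and opening side by side: adding zero-point energy moves the first reaction's barrier by -1.8 and the second's by -1.9 kcal/mol: about the same step in both. Bonds to hydrogen can be counted off each starting drawing: the first reaction has ten modes above 2,500 cm-1 in the reactant and nine at the saddle point; the second has seven and seven; in both the first count equals the number of bonds to hydrogen atoms. In the ring closure C10-H10 breaks and O9-H10 forms: of the two zero-point steps the modes above 2,500 cm-1 give -3.7 in the first reaction and +0.3 kcal/mol in the second, 4.0 kcal/mol apart, the lower in the first reaction; all other modes together give +1.9 in the first and -2.2 kcal/mol in the second. Pairs made up like the one drawn, a hydrogen shift against a change of the skeleton, have been counted too: in 79 of 100 pairs of this kind the zero-point step is the lower where a hydrogen is among the atoms whose bonds form or break; in this pair the two steps are about the same. For the ring closure and the ring opening, the first reaction's barrier is the higher in both: by 4.3 kcal/mol in electronic energy and by 6.0 kcal/mol in free energy (low modes after Grimme, 1 M), a gap wider by 1.7 kcal/mol.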